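Which bonds have to be made and broken in `Fc1cccc(/[CH:7]=[CH:4]/[CH2:8][N:2]=[N+:9]=[N-:1])c1>>Fc1cccc([C@@H:7]([N:1]=[N+:9]=[N-:2])[CH:4]=[CH2:8])c1`? N1-C7 forms, and N2-C8 breaks.

The step drawn here, read from left to right, is a [3,3]-sigmatropic shift of an allylic azide (Winstein rearrangement).

What stands on the left? The reactant is `[N-:1]=[N+:9]=[N:2][CH2:8]/[CH:4]=[CH:7]/c1cccc(F)c1`, one molecule with an open three-carbon chain. At one end of that chain, the methylene carbon C8 holds the azide group through N2. N1 is the terminal nitrogen of this group and carries the negative formal charge, while N9 carries the positive one. At the other end, C7 bears a meta-fluorophenyl ring. C4 and C7 share a double bond, drawn trans.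

What stands on the right? The product is `[CH2:8]=[CH:4][C@H:7]([N:1]=[N+:9]=[N-:2])c1cccc(F)c1`, again one molecule and an isomer of the reactant. C7 now holds the azide group through N1, and N2 is the terminal nitrogen with the negative formal charge. C7 is a stereocentre, drawn as a single configuration. C8 is the terminal methylene carbon of a vinyl group.

What happens to the carbon chain between the two reacting ends? C4-C7 drops to a single bond. C8-C4 rises to a double bond.

The two reaction energies told here are taken between the reactant and the product, each at its lowest located minimum, as the product side's energy less the reactant side's; the geometries, the harmonic frequencies and the energies all come from one level, B3LYP-D3(BJ)/def2-SVP in the gas phase; throughout this class one molecule becomes another. For this step the calculation gives a reaction energy of 4.3 kcal/mol in electronic energy and of 3.7 kcal/mol with zero-point energy: its correction is -0.6 kcal/mol. With the count of molecules unchanged no vibration is won from free motion or lost to it; each vibration holds zero-point energy even at absolute zero, and the correction comes from how stiff the vibrations are on either side. Over all 14,077 computed steps in which one molecule becomes another, whatever their class, none larger than 26 non-hydrogen atoms, 0.0 kcal/mol is the median correction, and from -0.9 kcal/mol to +1.8 kcal/mol lie four in five; for a step whose class is not counted, that gives: the electronic reaction energy as it stands, margin 1.8 kcal/mol. For the 108 steps counted in this class alone the correction has a median of -0.5 kcal/mol and spans -0.9 kcal/mol to -0.3 kcal/mol in four cases of five; this step's own correction lies inside that range. To estimate the reaction energy with zero-point energy of a further step of this class, take 0.5 kcal/mol off its electronic reaction energy and allow 0.4 kcal/mol, as far as that range reaches from the median; what the margin covers is the correction's spread, not the error of a reaction energy. This step by the coarser rule: 4.3 kcal/mol unchanged, against 3.7 kcal/mol from the calculation, a gap of 0.6 kcal/mol, inside that rule's margin of 1.8 kcal/mol. The class's rule yields 4.3 kcal/mol less 0.5 kcal/mol, that is 3.8 kcal/mol, and leaves 0.1 kcal/mol to the computed 3.7 kcal/mol: inside the class's margin of 0.4 kcal/mol; of the two the class's rule lands nearer.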